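Let us put the step on the board: `N(c1ncc[c:5]c1N(C[CH:1]=[CH2:9])C(=O)CC(F)(F)F)C[C@H]1CC[C@](c2c(cccc2)F)(CC1)C#N>>c1ccc(c(F)c1)[C@]1(CC[C@@H](CC1)CNc1c2[c:5](ccn1)[CH2:9][CH:1]CN2C(=O)CC(F)(F)F)C#N`. C5 is a carbon of the pyridine ring and carries the open valence. Its one ring neighbour is a plain ring carbon with a hydrogen; the other ring neighbour bears an amide nitrogen. That nitrogen holds two groups: an acyl group whose chain ends in a trifluoromethyl group, and an allyl group. In the allyl group, C1 is the inner alkene carbon with one hydrogen, and C9 is the terminal methylene, doubly bonded to C1. The cyclohexane ring with its cyano and fluorophenyl groups lies at the far side of the pyridine, tied on through an amine nitrogen and a methylene.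

The step is a closure of a six-membered ring by an aryl radical at an allyl group. C9-C5 forms, C9-C1 drops to a single bond, and the product carries its open valence on C1.

What do we need to ask? How far apart are C9 and C5 at the saddle point, and how much of the double bond has gone there? For the allyl double bond, the computation returns C9-C1 measuring 1.32 Å at the path's reactant end. The saddle point itself shows C9-C5 at 2.31 Å at the saddle point, along with C9-C1 measuring 1.35 Å at the saddle point. The closed ring has C9-C5 at 1.51 Å at the path's end, alongside C9-C1 measuring 1.49 Å at the product end.

Now, what is the barrier, and where does the step finish? The neural network potential OrbMol v2 yielded both energies and geometries. For the energies, values are gas-phase free energy (Grimme's treatment of low modes, at 298 K and 1 atm), counted from the minimum at the start of the path. The calculation finds a barrier of 6.1 kcal/mol. For the step as a whole we have a -36.2 kcal/mol reaction energy from the first minimum to the last. One starting conformer underlies the barrier. The potential stands in for ωB97M-V in def2-TZVPD.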